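`C[C:8]([CH3:1])=[CH:2][CH-:3][N+:9]#[C:10]C#N>>C[C:8](=[CH2:1])/[CH:2]=[CH:3]\[N:9]=[CH:10]\C#N`

`C[C:8]([CH3:1])=[CH:2][CH-:3][N+:9]#[C:10]c1ccccc1F>>C[C:8](=[CH2:1])/[CH:2]=[CH:3]\[N:9]=[CH:10]\c1ccccc1F`

Taken from left to right as drawn, each of the two reactions is a [1,6] shift of hydrogen from a methyl group, cis to the dipole on the far carbon of the vinyl group, to the nitrile carbon of a C-vinyl nitrile ylide, giving a 2-azatriene.

Both the cyano member and the 2-fluorophenyl member are built on one chain of six heavy atoms, C1, C8, C2, C3, N9 and C10, and the bonds that differ between the two sides are the same in each. On the left-hand side, C1 is a methyl carbon carrying H1, C8 is double-bonded to C2, C3 bears the negative formal charge, N9 bears the positive one, and C10 is triply bonded to N9. On the right-hand side, the formal charges are gone, C10 is doubly bonded to N9, and C1 is a terminal methylene carbon. The H1-C10 bond is new on the right-hand side, and the H1-C1 bond is lost. C1-C8 rises to a double bond, C2-C3 rises to a double bond, and C8-C2 drops to a single bond. The one group that is changed is the substituent on C10: a cyano group in the cyano member, a 2-fluorophenyl group in the 2-fluorophenyl member. On the left-hand side it stands directly on C10, an atom whose bonds change, at the chain end opposite C1. On the right-hand side it stands on C10 again, where it shares the carbon with H1.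

Lower means more negative or less positive, and a lower member is named only where the two differ by more than 1.0 kcal/mol; one definition serves both members: right-hand side less left-hand side, taken between the reactant and the product, each at its lowest located minimum; structures are not part of the comparison: reactants and products are the gas-phase ones in both media; what is compared throughout is the electronic reaction energy at B3LYP-D3(BJ)/def2-SVP.

The cyano member has a reaction energy of -21.4 kcal/mol in the gas phase, the 2-fluorophenyl member one of -25.2 kcal/mol, so that the 2-fluorophenyl member lies 3.8 kcal/mol lower.

In a conductor-like polarizable continuum model of toluene, -21.3 kcal/mol is computed as the reaction energy of the cyano member, -24.7 kcal/mol as that of the 2-fluorophenyl member, so that the 2-fluorophenyl member lies 3.4 kcal/mol lower.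

Subtracting the cyano member's reaction energy from the 2-fluorophenyl member's gives the energy of a formal exchange: the 2-fluorophenyl member's reaction forwards, the cyano member's backwards.

Between the gas phase and the conductor-like model of toluene the shifts in reaction energy are +0.1 kcal/mol for the cyano member, +0.5 kcal/mol for the 2-fluorophenyl member: the difference goes from -3.8 kcal/mol to -3.4 kcal/mol, a change of 0.4 kcal/mol.

The count for this class covers 123 pairs built from 113 reactions: a reaction energy shifts by 0.2 kcal/mol in the median, a difference by 0.2 kcal/mol (sizes only); eight in ten differences change by 0.3 kcal/mol at most; of 88 pairs with a lower member in the gas phase, that member is still the lower in the conductor-like model of toluene in 82, the other one in none, and the call is too close in 6; this pair was itself counted for the class.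

For one more pair from the class, take the difference in the conductor-like model of toluene to be its value in the gas phase: within 0.3 kcal/mol of that value eight times out of ten; of the 88 ranked pairs the ranking survives in 82; for a single reaction energy the median shift, 0.2 kcal/mol, is not above the 0.2 kcal/mol by which a difference changes; the 0.3 kcal/mol reflects how the differences scatter, not how accurate the continuum model is.

Held against that rule, this pair's difference changes by 0.4 kcal/mol, outside the rule's 0.3 kcal/mol; in the gas phase as in the conductor-like model of toluene, the lower reaction energy belongs to the 2-fluorophenyl member.

How often such an estimate holds was counted on some computed cases of the class; for further cases it may hold less often.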